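You asked what this radical does with its allyl group, and how high the barrier is. Look at the drawing first: `c1(F)ccc(-c2noc(CCC(N(C[CH:8]=[CH2:2])c3cnc(n[c:9]3)C(C)(C)C)=O)n2)c(Cl)c1>>CC(c1ncc2N(C[C@@H:8]([CH2:2])[c:9]2n1)C(=O)CCc1nc(-c2ccc(F)cc2Cl)no1)(C)C`. C9 is a carbon of the pyrimidine ring. It carries the radical and bears no hydrogen, and it sits between a ring nitrogen and the ring carbon that holds the amide nitrogen. That amide nitrogen also holds the allyl group, whose internal carbon C8 is joined to the terminal methylene carbon C2 by a double bond. The change drawn is a closure of a five-membered ring by an aryl radical on an allyl group. One bond forms, C8-C9, and C2-C8 falls to a single bond. In the product the radical sits on C2.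

What could one say before any calculation? The forecaster reasoned that the aryl radical would be very reactive. Trading a pi bond for a strong carbon-carbon bond was expected to release much energy, so the transition state should be early. The ring nitrogen beside the radical centre should make that centre electron-poor and trim the barrier slightly. The forecaster judged that the short tether would cost some rotational freedom and only a small entropy penalty. The forming bond should remain long at the transition state.

Now the geometry: how long are the two bonds there? The calculation answers with C8-C9 of length 2.24 Å at the saddle, beside a C2-C8 length of 1.35 Å at the transition state. The forecast of 2.35 Å for C8-C9 is 0.11 Å longer than the calculated value. The neighbouring pictures carry C2-C8 at 1.32 Å at the path's reactant end and C2-C8 at 1.48 Å at the product end, alongside C8-C9 at 1.52 Å at the path's end.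

Next comes the energy. A neural network potential named OrbMol v2 produced the geometries and energies. Barriers count from the minimum at the start of the path, as gas-phase free energy (low modes after Grimme, 1 atm and 298 K). For this closure the calculation gives a barrier of 6.2 kcal/mol. On the height, the blind forecast of 6.0 kcal/mol for the barrier lies 0.2 kcal/mol under the calculated value. The step as a whole carries a -27.2 kcal/mol reaction energy, between the minima at either end. The path was followed from one starting conformer. The potential mimics ωB97M-V in def2-TZVPD.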